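`CCO/[C:8]([CH3:3])=[CH:4]/[CH:7]=[O:2]`

Study notes, one step. C8 carries the ethoxy group and the methyl carbon C3, and a double bond joins C8 to C4. C4 is bonded to the aldehyde carbon C7, which holds O2 by a double bond. H3 is one of the three hydrogens on C3. The step as drawn: `CCO/[C:8]([CH3:3])=[CH:4]/[CH:7]=[O:2]>>CCO[C:8](=[CH2:3])/[CH:4]=[CH:7]\[OH:2]`. As drawn, from left to right, this step is a [1,5] sigmatropic shift of hydrogen from a methyl group, cis to the carbonyl group, to the oxygen of an enone or enal, giving a dienol. So H3-C3 breaks and H3-O2 forms. In the drawing, C3-C8 and C4-C7 rise to a double bond, and C8-C4 and C7-O2 drop to a single bond.

From these structures the forecaster expected no intermediate. It reasoned that H3-C3 would weaken as H3-O2 grew. The pi system should reorganise in that same motion. A single stage was the expected shape, and the two bond changes should run coupled and synchronous. The forecaster reasoned that the ethoxy group on C8 would feed electron density toward the carbonyl and stabilise the reactant as a push-pull system. The product should lose that direct conjugation and lie well above the reactant. The transition state should then be late and lie toward the product side, with H3-C3 substantially broken and H3-O2 largely formed. The forecaster judged the bond being broken at C3 to be strong and, mistakenly, unactivated: it is in fact allylic, at the γ position of the enal. The energy cost of reaching such a product should add further to the barrier.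

Now the path, from the reactant end. What follows is electronic energy at B3LYP-D3(BJ)/def2-SVP in the gas phase, with each barrier counted from the minimum at the reactant end of the path, wherever nothing else is named. The bond orders are of Wiberg's kind, in the IAO basis and the charges are IAO charges. Begin with the two bonds to H3: the point at 3% of the stretch of the path in which the bonds change has an electronic energy at B3LYP-D3(BJ)/def2-SVP in the gas phase of 7.9 kcal/mol above the minimum at the reactant end of the path, with 1.89 Å for H3-O2 (bond order 0.04), 1.10 Å for H3-C3 (0.88). Does the path break into stages? The blind forecast that the path would run in one stage holds: the path has a single stage. Where on the stretch does the transition state lie? The transition state comes at 49% of the stretch of the path in which the bonds change.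

The climb to it comes out as a 29.1 kcal/mol barrier above the minimum at the reactant end of the path, in electronic energy at ωB97M-V/def2-TZVP//B3LYP-D3(BJ)/def2-SVP in the gas phase, next to a 27.2 kcal/mol barrier above the minimum at the reactant end of the path, in electronic energy at B3LYP-D3(BJ)/def2-SVP in the gas phase. The blind forecast of 38.0 kcal/mol for the barrier in electronic energy above the minimum at the reactant end of the path at B3LYP-D3(BJ)/def2-SVP in the gas phase lies 10.8 kcal/mol over the calculated value.

Next, the bond orders at the saddle point. The blind forecast that the transition state would be late does not hold: the two forming and breaking bonds have made 57% of their change in bond order at the transition state, on average: by that measure (under 40% early, over 60% late) it is central; where it lies on the way, in per cent of the stretch, is another measure. How do H3-C3 and H3-O2 compare there? H3-C3 and H3-O2 are about equally far along at the transition state. Along the stretch, H3-C3 reaches half of its change at 45% of the stretch of the path in which the bonds change, and H3-O2 reaches half of its change at 47% of that stretch. The blind forecast that the two bonds would change together along the path is left without a verdict here.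

Then back to H3-O2 and H3-C3: the point at 97% of the stretch of the path in which the bonds change has an electronic energy at B3LYP-D3(BJ)/def2-SVP in the gas phase of 18.8 kcal/mol above the minimum at the reactant end of the path, with 0.99 Å for H3-O2 (bond order 0.75), 1.90 Å for H3-C3 (0.08). From the point at 97% of that stretch the energy has 2.2 kcal/mol yet to fall to the minimum at the product end of the path. The calculation gives a 16.6 kcal/mol reaction energy between the minima at the two ends of the path, in electronic energy at B3LYP-D3(BJ)/def2-SVP in the gas phase.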